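Begin at the reactant end of the path, before any bond has started to change. The step as drawn is `CC(=O)OC[C@@H]1C(C)(C)[C@@H:6]2[N:2]=[N:1][C@H:3]1[CH:7]=[N:4]2>>CC(=O)OC[C@@H]1C(C)(C)[CH:6]=[N:4][CH:7]=[CH:3]1.[N:1]#[N:2]`. The step drawn here, read from left to right, is a retro-Diels-Alder loss of dinitrogen from the bicyclic adduct of an azine and an alkene.

Note to self: read the left-hand structure slowly, atom by atom. The reactant is one bicyclic molecule with two bridgehead carbons, C3 and C6, each carrying one hydrogen. Three bridges of two atoms each join these carbons. One bridge is the nitrogen pair: N1 and N2 are doubly bonded to each other, with N1 on C3 and N2 on C6. Another is C7 and N4, also doubly bonded to each other, with C7 on C3 and N4 on C6. The third is a pair of unlabelled carbons. The one on C3 has a hydrogen and a methylene that leads through oxygen to the acetate ester group. The one on C6 has two methyl groups and no hydrogen.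

Now the substituents around the reacting atoms, as drawn. C3 and C6 carry hydrogen and ring atoms, with no other group directly on them. The ester chain stands on the neighbour of C3, and the two methyl groups stand on the neighbour of C6. C7 has one hydrogen, and N1, N2 and N4 carry no substituent.

Now the changes. Two bonds break: C3-N1 and N2-C6. Each joins a bridgehead to a nitrogen of the same bridge, and together they release that bridge as a separate molecule. N1-N2 rises to the triple bond of dinitrogen. What stays behind is one ring of six atoms, five carbons and one nitrogen. Going round it from C3, the order is C7, N4, C6, the carbon with the two methyl groups, the carbon with the ester chain, and back to C3. Inside that ring, C3-C7 rises to a double bond, C6-N4 rises to a double bond, and N4-C7 drops to a single bond. No pair of atoms gets a bond that it lacked in the reactant. The methyl groups and the ester chain stay on their carbons. C3 and C6 each keep their hydrogen and end with three neighbours in place of four.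

How far a bond has come means the share that it has made of its change in Wiberg bond order between the path's two ends; energies are electronic, at B3LYP-D3(BJ)/def2-SVP, in the gas phase, counted from the minimum at the reactant end of the path. This step's barrier is 8.3 kcal/mol and its reaction energy -32.7 kcal/mol. The saddle point in numbers: C3-N1 1.87 Å (bond order 0.55) and N2-C6 1.80 Å (bond order 0.59). The 376 steps of its class, computed alike, have a median of 39% for how far the two breaking bonds have come at the saddle point, and eight of ten lie between 36% and 42%; here it is 40% on the mean: this step lies inside that span. Up to a reaction energy of -35.3 kcal/mol, their median, these steps make up the more downhill half, with saddle points at a median of 38%; the other half at 39%: within a point of each other: in this class the two halves do not part; this step is of the less downhill half. Its class beside two others computed alike, in the order of their median reaction energies; each gives that median and the median of how far the bonds have come at the saddle points: this step's own class, 376 steps: -35.3 kcal/mol, 39%; 37 steps of the kind a [2+2] cycloaddition of two ketenes to a cyclobutane-1,3-dione: -27.5 kcal/mol, 39%; 92 steps of the kind an uncatalysed transfer of two hydrogens from an alcohol to an imine: +4.0 kcal/mol, 51%. Within 3 points of the median of this step's class: there lie eight of ten or more of its steps, and so much a next step of the class has to allow for.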